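What are the barrier of `c1ncc(c(-c2csc(Nc3cccc(c3)C)n2)c1)[C:2]#[CH:6].c1cc(ccc1C[N:4]=[N+:8]=[N-:1])F>>C([n:4]1[c:2]([cH:6][n:1][n:8]1)-c1cnccc1-c1nc(Nc2cccc(C)c2)sc1)c1ccc(cc1)F` and the lengths of its two forming bonds at the transition state?

The forecaster thought that both new bonds should form in one uncatalysed thermal step. The forecaster had the drawings, the bonds that change, the method and what was asked, but no number. It reasoned that the azide must bend and the alkyne must lose linearity before much bonding is repaid. The forecaster judged that the electron-poor pyridine ring should lower the barrier slightly by lowering the acceptor orbital of the triple bond. It expected the fluorobenzyl ring and the anilino-thiazole unit to lose some of their mutual contacts at the saddle point. The forecaster reasoned that this loss would raise the barrier. It also expected the benzyl group to press against the pyridine ring and its thiazole neighbour. The forecaster inferred one figure for the barrier from these opposing effects.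

For the lengths, the forecaster reasoned that C6-N1 should run ahead, since C6 and N1 would both be open terminal atoms. It expected repulsion between the benzyl group and the heteroaryl group to keep C2-N4 back, since that bond would join two substituted centres.

As drawn, the pyridine ring stands on C2, the terminal hydrogen on C6 and the fluorobenzyl group on N4, with N8 as the middle azide nitrogen between N4 and N1. The product carries a five-membered triazole ring.

The drawing shows a cycloaddition of an azide to a terminal alkyne that gives the 1,5-triazole. The neural network potential OrbMol v2 supplied geometries and energies. The potential stands in for ωB97M-V with def2-TZVPD. Geometries and energies both carry a correction from a small network trained on like steps at the potential's target DFT level. The zero is the complex of the two partners, with gas-phase electronic energy.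

For the energy of the step, the calculation returns an activation barrier of 24.0 kcal/mol. The blind guess of 24.0 kcal/mol for the barrier proved right to the printed digit. The step as a whole has a reaction energy that comes to -70.3 kcal/mol between the path's two minima. The barrier counts from a single conformer and arrangement of the partners, and a lower one may exist.

The geometry of the saddle point comes next. The charges and the Wiberg bond orders are those of GFN2-xTB. The two new bonds appear with C6-N1 with a bond order of 0.31 at the saddle and C2-N4 with a bond order of 0.22. Inside the alkyne and azide units stand C6-C2 with a bond order of 2.52, N4-N8 with a bond order of 1.49 and N8-N1 with a bond order of 2.03.

For the new bond at C6, the optimised structure shows C6-N1 at 2.09 Å in the transition state. The guess of 2.02 Å for C6-N1 was 0.07 Å too short. The bond from C2 to N4 appears in the computed geometry with C2-N4 of length 2.18 Å in the transition state. The forecast of 2.27 Å for C2-N4 came out 0.09 Å too long.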